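The forecaster could see the structures, and it could see no number of the calculation. The step as drawn runs `F/[CH:2]=[CH:4]/[CH:5]=[CH2:6].CCC[CH:3]=[O:9]>>CCC[C@H:3]1[CH2:6][CH:5]=[CH:4][C@H:2](F)[O:9]1`. The step drawn here, read from left to right, is a hetero-Diels-Alder reaction of a diene with a heterodienophile. Partner A is `[CH2:6]=[CH:5]/[CH:4]=[CH:2]/F`, which bears C2, C4, C5 and C6, and partner B is `CCC[CH:3]=[O:9]`, which bears C3 and O9.

Which bonds must change? C6-C3 and C2-O9 form, and they close a six-membered ring of five carbons and one oxygen. C5-C4 rises to a double bond, while C6-C5, C4-C2 and C3-O9 each drop to a single bond. The fluorine stands on C2 and the propyl chain on C3. At the transition state the reacting atoms form a ring of six atoms, in the exo arrangement.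

What could one expect from the structures alone? The forecaster reasoned that C3 would be the electrophilic end of the carbonyl. It assumed that the fluorine on C2 would withdraw density and leave C6 the richer terminus. The forecaster concluded that C6-C3 would be the tighter of the two forming bonds at the transition state. The fluorinated carbon was thought to be reluctant to engage the oxygen. C2-O9 should therefore be noticeably longer. For the barrier, the forecaster argued that the carbonyl pi bond would be strong and the oxygen a poor partner. It expected the fluorine to weaken the diene further as a donor. The forecaster judged that bond formation would be unequal on the two sides, and it concluded that the transition state would sit centrally between reactant and product.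

How high is the climb? Unless the sentence names something else, read every energy as electronic energy at M06-2X/def2-TZVP on geometries from B3LYP-D3(BJ)/def2-SVP in the gas phase and every barrier as measured from the separated molecules. The climb can be split into the distortion of each partner and the interaction between them. The 24.2 kcal/mol of electronic energy to distort partner A, the 14.5 kcal/mol of electronic energy to distort partner B and the electronic interaction energy of -18.8 kcal/mol between them add up to the barrier of 19.9 kcal/mol in electronic energy above the separated molecules at B3LYP-D3(BJ)/def2-SVP in the gas phase. For the step as a whole the calculation arrives at a barrier of 24.2 kcal/mol above the separated molecules, in electronic energy at M06-2X/def2-TZVP//B3LYP-D3(BJ)/def2-SVP in the gas phase. The blind forecast of 29.0 kcal/mol for the barrier in electronic energy above the separated molecules at M06-2X/def2-TZVP//B3LYP-D3(BJ)/def2-SVP in the gas phase proved 4.8 kcal/mol too high. Beyond the saddle point lies a reaction energy that comes to -36.0 kcal/mol between the separate, relaxed molecules of the two sides, in electronic energy at M06-2X/def2-TZVP//B3LYP-D3(BJ)/def2-SVP in the gas phase.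

Where do the two forming bonds stand at the saddle point? The optimised structure has a C6-C3 distance of 2.08 Å at the transition state. The forecast of 2.05 Å for C6-C3 proved 0.03 Å too short, which counts as a hit. On the oxygen side the calculation holds a C2-O9 distance of 2.03 Å. The forecast of 2.25 Å for C2-O9 proved 0.22 Å too long. In the finished ring the path ends with a C6-C3 distance of 1.53 Å at the product end of the path and a C2-O9 distance of 1.38 Å.

How far has the bonding as a whole moved at that point? The charges are IAO charges and the bond orders are of Wiberg's kind, in the IAO basis, at B3LYP-D3(BJ)/def2-SVP. The saddle point carries C6-C3 with a bond order of 0.44 at the transition state and C2-O9 with a bond order of 0.32. Within the four-carbon chain stand C5-C4 with a bond order of 1.42, C6-C5 with a bond order of 1.44 and C4-C2 with a bond order of 1.42. The carbonyl keeps C3-O9 with a bond order of 1.45. Charge moves across as well: partner A has given up 0.20 e of charge at the transition state, and partner B has taken up 0.20 e of charge at the transition state. Along the path the bonds change in one stage. C6-C3 has covered 44% of the way to its product bond order at the transition state, and C2-O9 has covered 30% of the way to its product bond order. The two forming bonds have made 37% of their change in bond order on average. The blind forecast that the transition state would be central does not hold: the saddle point is early.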